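Notes to self, the two reactions as drawn: the fluoro member `O=[C:9]=[CH:4]F.Fc1cc(F)cc([CH:3]=[O:7])c1>>O=[C:9]1[C@H:4](F)[C@H:3](c2cc(F)cc(F)c2)[O:7]1`, then the bromo member `O=[C:9]=[CH:4]Br.Fc1cc(F)cc([CH:3]=[O:7])c1>>O=[C:9]1[C@@H:4](Br)[C@@H:3](c2cc(F)cc(F)c2)[O:7]1`.

The two reactions shown share their class: either one, taken from left to right as drawn, is a [2+2] cycloaddition of a ketene with a carbonyl compound to a beta-lactone.

Same in both: the aldehyde `[O:7]=[CH:3]c1cc(F)cc(F)c1` on the left-hand side, with its formyl carbon C3 double-bonded to O7 and its benzene ring carrying two fluorines. Its partner on the left is the ketene, `O=[C:9]=[CH:4]F` in the fluoro member and `O=[C:9]=[CH:4]Br` in the bromo member, each with C9 in the middle, double-bonded to C4 and to its own oxygen. The right-hand side holds a single molecule: `O=C1O[C@@H](c2cc(F)cc(F)c2)[C@H]1F` for the fluoro member, `O=C1O[C@H](c2cc(F)cc(F)c2)[C@@H]1Br` for the bromo member. Each is built on a four-membered ring of three carbons and one oxygen, with a carbonyl oxygen outside the ring.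

Two bonds on the right are absent on the left: C4-C3 forms and C9-O7 forms, in both members. C4-C9 drops to a single bond, and C3-O7 drops to a single bond.

The one group that changes is the halogen on C4: fluorine in the fluoro member, bromine in the bromo member. It sits directly on an atom whose bonds change, on both sides. On the left, C4 is the outer ketene carbon; on the right, C4 is a ring atom bonded to both C9 and C3. That puts the halogen next to C9 on both sides, and next to C3 on the right-hand side.

Neither the kind of energy nor the level changes: each number is an electronic reaction energy at B3LYP-D3(BJ)/def2-SVP; both reaction energies are defined alike: the difference between the separate, relaxed molecules of the two sides, with the left-hand side subtracted; a difference of 1.0 kcal/mol or less is too close to call; above that, the lower reaction energy is the more negative or less positive one; reactants and products keep their gas-phase structures, and the solvent model is applied to these in a single-point calculation.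

In the gas phase the fluoro member shows a reaction energy of -39.9 kcal/mol, the bromo member one of -31.6 kcal/mol; the difference comes to 8.3 kcal/mol, and the lower value belongs to the fluoro member.

The fluoro member has a reaction energy of -40.3 kcal/mol in a conductor-like polarizable continuum model of toluene, the bromo member one of -32.2 kcal/mol; the two differ by 8.1 kcal/mol, with the fluoro member the lower.

The bromo member's reaction energy less the fluoro member's equals the energy of an exchange on paper, in which the bromo member's reaction runs forwards and the fluoro member's backwards.

The shifts from the gas phase to the conductor-like model of toluene are -0.4 kcal/mol (the fluoro member) and -0.6 kcal/mol (the bromo member); the difference was +8.3 kcal/mol and becomes +8.1 kcal/mol: a change of 0.2 kcal/mol.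

For 461 pairs from 357 reactions of the class, a reaction energy shifts by 0.2 kcal/mol in the median, a difference by 0.2 kcal/mol (sizes only); eight in ten differences change by 0.4 kcal/mol at most; for the 393 pairs that can be ranked in the gas phase, the ranking in the conductor-like model of toluene is the same in 387, reversed in none and too close to call in 6; this pair was itself counted.

Given a further pair from this class, take the difference as it stands in the gas phase and use that value in the conductor-like model of toluene: eight pairs out of ten stay within 0.4 kcal/mol; of the 393 ranked pairs the ranking survives in 387; here the difference is no steadier than a single reaction energy, whose median shift is 0.2 kcal/mol against 0.2 kcal/mol; the counts compare one setting with the other and give no verdict on the continuum model.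

Carried over unchanged, this pair's difference would be off by 0.2 kcal/mol, within the 0.4 kcal/mol allowed; in the gas phase as in the conductor-like model of toluene, the lower reaction energy belongs to the fluoro member.

How often such an estimate holds was counted on some computed cases of the class; for further cases it may hold less often.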